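`C/[C:5](O)=[N:8]\[NH:9][CH:2]=O`

Which of the bonds N9-C5, C2-N8, N9-C2 and C5-N8 have to be made, and which have to be broken, across this drawing?

The reaction as drawn is `C/[C:5](O)=[N:8]\[NH:9][CH:2]=O>>C[C:5]1(O)[N:8]([CH:2]=O)[NH:9]1`.

Two carbon-nitrogen bonds form, a carbon-nitrogen bond breaks and a carbon-nitrogen double bond becomes a single bond: this step and the other members of its class, steps that start from one molecule, taken from a public data set and computed anew, share this pattern of bonds. The sorting looks at the changing bonds and at which of them share an atom, at nothing beyond in the molecule; the members hold up to 10 non-hydrogen atoms.

What does the reactant hold at its reacting atoms? It is an open chain. C5 carries a methyl group and a hydroxyl group and is double-bonded to N8. N8 is linked to N9, and N9 carries one hydrogen. C2 is the carbon of a formyl group, and that group stands on N9.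

Which atoms do the changes join and part? N9-C5 forms, and it links C5 to the nitrogen that holds the formyl group in the reactant. N9-C2 breaks, which parts C2 from N9. C2-N8 forms, which places the formyl group on N8. C5-N8 drops to a single bond.

What shape do the reacting atoms take at the saddle point? There they form a ring of four atoms.

What is new in the product? The product `C[C:5]1(O)[NH:9][N:8]1[CH:2]=O` holds a three-membered ring of C5, N8 and N9. C5 is a ring carbon bearing the methyl and hydroxyl groups, N8 bears the formyl group, and N9 bears one hydrogen.

Both barriers count from the minimum at the reactant end of the path, at B3LYP-D3(BJ)/def2-SVP in the gas phase, with geometries and harmonic frequencies of that level; in this class one molecule passes through the saddle point. The zero-point energy is the vibrational energy left at absolute zero; the saddle point's share less the starting point's is added to the electronic barrier. A correction of -2.1 kcal/mol leads from this step's barrier of 73.4 kcal/mol in electronic energy to 71.3 kcal/mol with zero-point energy. Four in five of 97 counted steps of the class show a correction from -3.4 kcal/mol to -1.0 kcal/mol, median -1.9 kcal/mol; this step's correction lies inside that range. The rule to carry over: electronic barrier less 1.9 kcal/mol gives the barrier with zero-point energy, within 1.5 kcal/mol for at least four in five counted steps. What the median correction gives here, 71.5 kcal/mol, misses the computed 71.3 kcal/mol by 0.2 kcal/mol: inside the margin.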